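`CO[c:9]1o[cH:3][cH:6][cH:5]1.N#C/[CH:8]=[CH:1]/Cl`

Six atoms form the ring in which the bonds change: C9, C5, C6 and C3 of the ring of `CO[c:9]1[cH:5][cH:6][cH:3]o1`, and C8 and C1 of the alkene `N#C/[CH:8]=[CH:1]/Cl`. C9-C8 and C3-C1 form in the same step, on an exo path. C8-C1 drops to a single bond, C5-C6 rises to a double bond, and C9-C5 and C6-C3 drop to single bonds.

Two reactions share this ring. One starts from `CO[c:9]1[cH:5][cH:6][cH:3]o1`, with a methoxy group on C9; the other starts from `CC[c:9]1[cH:5][cH:6][cH:3]o1`, with an ethyl group on C9. The partner in both is `N#C/[CH:8]=[CH:1]/Cl`. The group thus sits directly on an atom that gains a bond, C9-C8 being one of the two new bonds. What does this exchange do to the barrier, and what does it do to each new bond?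

Start with the barrier. What follows is electronic energy at ωB97M-V/def2-TZVP on geometries from B3LYP-D3(BJ)/def2-SVP in the gas phase wherever nothing else is named, with each barrier counted from the separated molecules. In the calculation, going from the ethyl member to the methoxy member lowers the barrier in electronic energy above the separated molecules at ωB97M-V/def2-TZVP//B3LYP-D3(BJ)/def2-SVP in the gas phase by 2.3 kcal/mol, from 17.3 kcal/mol to 15.0 kcal/mol. Beside this stands a second pair of barriers: the barrier in electronic energy above the separated molecules at B3LYP-D3(BJ)/def2-SVP in the gas phase for the ethyl member, 12.8 kcal/mol, is higher than that for the methoxy member, 9.5 kcal/mol.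

Now the transition states, beginning with the bond at the atom that carries the group. How long is C9-C8 in each member? C9-C8 at the transition state of the methoxy member, 2.71 Å, is longer than that bond at the transition state of the ethyl member, 2.54 Å.

And the other new bond, C3-C1? C3-C1 at the transition state of the ethyl member, 1.87 Å, and that bond at the transition state of the methoxy member, 1.88 Å, are about the same.

The next questions concern bond change. By bond order is meant the Wiberg bond order in the IAO basis, at B3LYP-D3(BJ)/def2-SVP. Within each member, which new bond has come further? At the transition state of the methoxy member, C3-C1 is further along than C9-C8, and C3-C1 is further along than C9-C8 at the transition state of the ethyl member.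

How far have the two bonds come on average, and how evenly? The mean share of their change in bond order that the two forming bonds have made at the transition state of the ethyl member, 43%, is larger than that at the transition state of the methoxy member, 37%, and the synchronicity at the transition state of the ethyl member, 0.59, is larger than that at the transition state of the methoxy member, 0.40.

Where on the path does each saddle point stand? The transition state of the methoxy member is early, and the transition state of the ethyl member is central.

Where does the step end? The reaction energy in electronic energy between the separate, relaxed molecules of the two sides at ωB97M-V/def2-TZVP//B3LYP-D3(BJ)/def2-SVP in the gas phase for the methoxy member, -17.4 kcal/mol, is lower than that for the ethyl member, -16.0 kcal/mol.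

Does the barrier go along with the C9-C8 distance at the transition state?

In this pair the lower barrier in electronic energy above the separated molecules at ωB97M-V/def2-TZVP//B3LYP-D3(BJ)/def2-SVP in the gas phase goes with the longer C9-C8 distance at the transition state.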